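The step as drawn is `O=[S@@:2]1[CH2:7][C:4](c2ccoc2)=[CH:1][CH2:8][O:9]1>>O=[S:2]=[O:9].c1cc([C:4](=[CH2:7])[CH:1]=[CH2:8])co1`. I start with what sits on the reacting atoms, the way I would look over any substrate. C4 carries a furan ring, joined through a furan carbon that has no bond to the furan oxygen, and C4 has no hydrogen of its own. C7, right beside it, is a plain methylene, and it links C4 to the sulfur S2. C1 carries one hydrogen. C8 is another methylene, with C1 on one side and the ring oxygen O9 on the other. S2 bears one further oxygen, double-bonded and outside the ring, and S2 is drawn as a stereocentre. The starting molecule is a six-membered ring made of S2, C7, C4, C1, C8 and O9, with one carbon-carbon double bond in it, between C4 and C1. On the right of the arrow stand two molecules: sulfur dioxide, and a diene with the furan ring on C4.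

As drawn, from left to right, this step is a retro-hetero-Diels-Alder loss of sulfur dioxide from a sultine to a diene.

Now the account of the bonds. Two bonds break: C7-S2, the carbon-sulfur bond, and C8-O9, the carbon-oxygen bond. Both are ring bonds, and S2 and O9 are bonded to each other, so the ring comes apart into two pieces. S2 leaves with O9 and its outer oxygen as sulfur dioxide, and O9-S2 gains double-bond character. The four carbons stay in one chain. C7-C4 rises to a double bond, C1-C8 rises to a double bond, and C4-C1 drops to a single bond. C7 and C8 become the two methylene ends of the diene, and C4 and C1 become its inner carbons. The furan ring is drawn alike on both sides and stays on C4. That puts it next to C7, the carbon that parts from sulfur, while C8, the carbon that parts from oxygen, has only hydrogens and C1 as neighbours. At the saddle point the reacting atoms form a ring of six atoms, and the shape is exo.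

A bond's progress is the share made of its change in Wiberg bond order from end to end of the path; the energies, electronic, in the gas phase, at B3LYP-D3(BJ)/def2-SVP, count from the minimum at the reactant end of the path. The step has a barrier of 17.6 kcal/mol and a reaction energy of +5.4 kcal/mol. The saddle point has C7-S2 at 2.25 Å (bond order 0.44) and C8-O9 at 1.99 Å (bond order 0.38). On the mean the two breaking bonds have come 53% of their way at the saddle point; the 276 steps of its class computed alike show a median of 55%, eight of ten between 53% and 57%: this step lies at the lower edge of that span, within a point of its end. These steps split at their median reaction energy, +7.3 kcal/mol: the less uphill half has its saddle points at a median of 54%, the other half at 56%: in this class the bonds have come less far at the saddle points of the less uphill steps; this step is of the less uphill half. Beside two other classes computed alike, from the most downhill on, each with its median reaction energy and the median of how far the bonds have come at its saddle points: a [2+2] cycloaddition of a ketene with an alkyne to a cyclobutenone, 54 steps: -40.7 kcal/mol, 36%; a 1,3-dipolar cycloaddition of a nitrile sulfide to a carbonyl group, 66 steps: -23.5 kcal/mol, 32%; this step's class, 276 steps: +7.3 kcal/mol, 55%. A next step of this step's class has 2 points to allow for around the class's median: eight of ten or more of its steps keep within that; less far the less uphill that next step is. At the more reliable ωB97M-V/def2-TZVP the median reaction energy for the 1,3-dipolar cycloaddition of a nitrile sulfide to a carbonyl group would be about -36 kcal/mol in place of -23.5 kcal/mol.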